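How far can a forecast from the drawing alone get on this step, and how far off does it land?

Let us begin with what the forecaster could see and what it could not. It could see the structures, the bonds that change, the level and the medium; it could see no number of the calculation. So start where it started, with the drawing. Here is the step: `C/[N:4]=[N+:9](\C)[N-:3]C(=O)C(F)(F)F.[CH2:7]=[CH2:6]>>C[N:4]1[N:9](C)[N:3](C(=O)C(F)(F)F)[CH2:6][CH2:7]1`.

The step drawn here, read from left to right, is a 1,3-dipolar cycloaddition of an azimine to an alkene.

Partner A is `C/[N:4]=[N+:9](\C)[N-:3]C(=O)C(F)(F)F`, which bears N3, N4 and N9, and partner B is `[CH2:7]=[CH2:6]`, which bears C6 and C7.

In partner A the three nitrogens form a chain with N9 in the middle. N3, at one end, carries the formal negative charge and the trifluoroacetyl group. N9 carries the formal positive charge and a methyl group. N4, at the other end, carries a methyl group and is doubly bonded to N9. Partner B is two methylene ends, C6 and C7, joined by a double bond. Two bonds form, N4-C7 and N3-C6. N4-N9 drops to a single bond, and C7-C6 drops to a single bond. The product is a five-membered ring of N3, N9, N4, C7 and C6.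

The forecaster reasoned that the trifluoroacetyl group would pull electron density out of N3, so N3 should be a weaker nucleophile and the N3-C6 bond should be longer at the transition state. It expected N4, with only its methyl group, to be the more electrophilic end, and its bond to C7 should be somewhat more advanced. The forecaster thought that partner B had no polarization of its own and that any difference between the two bonds should come from partner A. For the barrier, the forecaster reasoned that partner A should be a reactive dipole and that the small partner B should need only moderate distortion. The forecaster thought that the methyl groups would add little cost and that the acyl group would slightly damp the nucleophilic end. The forecaster concluded that the transition state should lie roughly midway between the reactant and product geometries and should be central.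

Turn now to the calculation, starting with the saddle point, which has a single imaginary frequency of 351i cm-1. At the N4 end, the optimised structure shows an N4-C7 distance of 2.13 Å at the transition state. The forecast of 2.16 Å for N4-C7 is 0.03 Å longer than the calculated value and counts as a hit. At the N3 end, the same structure has an N3-C6 distance of 2.17 Å. The forecast of 2.28 Å for N3-C6 is 0.11 Å longer than the calculated value and counts as a hit. For scale, the product carries an N4-C7 distance of 1.46 Å at the product end of the path and an N3-C6 distance of 1.48 Å.

One convention is needed for the bonds: by bond order is meant the Wiberg bond order in the IAO basis, by charge the IAO charge, at B3LYP-D3(BJ)/def2-SVP. The new bonds stand at a bond order of 0.38 for N4-C7 at the transition state and a bond order of 0.33 for N3-C6. The bonds already present in the partners come to a bond order of 1.32 for N4-N9, a bond order of 1.55 for C7-C6 and a bond order of 1.21 for N9-N3. In terms of progress, N4-C7 has covered 38% of the way to its product bond order, and N3-C6 has covered 34% of the way to its product bond order. The two forming bonds have made 36% of their change in bond order on average. On the look of the transition state, the blind forecast that the transition state would be central does not hold: this is an early transition state.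

Now the frontier orbitals of the two partners: the gap from the HOMO of partner B to the LUMO of partner A at B3LYP-D3(BJ)/def2-SVP, 5.2 eV, is smaller than the gap from the HOMO of partner A to the LUMO of partner B at B3LYP-D3(BJ)/def2-SVP, 7.1 eV. At the saddle point, partner B has given up 0.06 e of charge at the transition state, and partner A has taken up 0.06 e of charge at the transition state.

That leaves the energies. The level is ωB97M-V/def2-TZVP//B3LYP-D3(BJ)/def2-SVP in the gas phase and the energies are given in electronic energy, unless something else is named; a barrier is counted from the complex of the two partners. Across the whole step the calculation gives a reaction energy in electronic energy between the minima at the two ends of the path at ωB97M-V/def2-TZVP//B3LYP-D3(BJ)/def2-SVP in the gas phase that comes to -40.9 kcal/mol. As for the climb, with the saddle point and the minima on both sides kept as optimised at B3LYP-D3(BJ)/def2-SVP, the barrier in electronic energy above the complex of the two partners in the gas phase comes to 10.0 kcal/mol at B3LYP-D3(BJ)/def2-SVP, 12.8 kcal/mol at M06-2X/6-311+G(d,p), 11.1 kcal/mol at M06-2X/6-31G(d), 8.5 kcal/mol at PBE0-D3(BJ)/def2-SVP and 14.4 kcal/mol at ωB97M-V/def2-TZVP. The blind forecast of 17.0 kcal/mol for the barrier in electronic energy above the complex of the two partners at ωB97M-V/def2-TZVP//B3LYP-D3(BJ)/def2-SVP in the gas phase lies 2.6 kcal/mol over the calculated value.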